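Look at the structures as drawn, and ask which groups sit on or next to the atoms that react: `C[N+:6](C)([O-:3])[CH2:7][C:8]#[C:2]c1ccco1>>C[N:6](C)[O:3][C:2](c1ccco1)=[C:8]=[CH2:7]`. The step drawn here, read from left to right, is a [2,3] shift of propargylamine N-oxides to O-allenyl hydroxylamines. What do you have on the left? An amine oxide: N6 carries two methyl groups, a formal positive charge, the oxygen O3 with its formal negative charge, and the methylene carbon C7. Next to C7 stands C8, and C8 is joined by a triple bond to C2. And what sits on C2? A furan ring, bonded through the ring carbon next to the ring oxygen. Which bonds change? C2-O3 forms, between the oxygen and the alkyne carbon that bears the furan ring. C7-N6 breaks in the same step. C8-C7 rises to a double bond, and C2-C8, drawn triple on the left, is drawn double on the right. What is new on the right? An allene, with C2 and C7 each joined by a double bond to C8. C7 is now a terminal methylene, C2 bears O3 beside the furan ring, and N6 and O3 carry no formal charge.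

In this class one molecule passes through the saddle point; its barriers here are measured from the reactant at its lowest located minimum, at B3LYP-D3(BJ)/def2-SVP, on that level's own geometries and harmonic frequencies, the gas ideal at 1 atm, 298.15 K. Three terms lead from the electronic barrier to the free energy of activation: zero-point energy, thermal enthalpy, and minus the temperature times the entropy, each as a change. On this step a correction of -1.8 kcal/mol links the electronic barrier, 14.3 kcal/mol, to the barrier in free energy, 12.5 kcal/mol. Among 36 steps of this class the correction runs from -2.1 kcal/mol to -0.8 kcal/mol in four cases of five, with -1.8 kcal/mol as its median; the step told here lies inside that range. Taking 1.8 kcal/mol off the electronic barrier of each of these steps gave the one in free energy to within 1.0 kcal/mol in at least four cases in five: the margin to keep. For this step the median correction gives 12.5 kcal/mol, the computed barrier 12.5 kcal/mol: a gap of 0.0 kcal/mol, inside the margin. With the geometries unchanged, a better level, ωB97M-V/def2-TZVP, gives this step an electronic barrier of 24.5 kcal/mol.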